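The bonds to name are plain in what we draw, `CO[C:1](=[O:2])[CH-:8][N+:4]#[C:3]C(F)(F)F>>CO[c:1]1[o:2][c:3](C(F)(F)F)[n:4][cH:8]1`: C3-O2 has to form, and no drawn bond has to break. The open chain runs from the carbonyl oxygen O2 through C1, C8 and N4 to C3, which carries the trifluoromethyl group. The methoxy group stays on C1 throughout. In the reactant C8 carries a formal negative charge and N4 a formal positive charge, and C3-N4 is drawn as a triple bond. With C3-O2 closed, the drawing changes along the whole chain: C1-O2 drops to a single bond, C8-C1 gains double-bond character, and C3-N4 ends as a double bond. The formal charges are gone from the product. There we count a five-membered ring of three carbons, one nitrogen and one oxygen.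

The step drawn here, read from left to right, is a ring closure of a C-acyl nitrile ylide to an oxazole.

So what do we want to know? How high is the saddle point between these two structures? How much does that number move when we keep the geometries and change the level? What does a continuum medium do to it? And where does the path end?

We need an energy now. The level is ωB97M-V/def2-TZVP//B3LYP-D3(BJ)/def2-SVP in the gas phase, the energies are given in electronic energy and a barrier is counted from the reactant at its lowest located minimum, unless something else is named. The closure of the ring faces a barrier of 7.4 kcal/mol at ωB97M-V/def2-TZVP//B3LYP-D3(BJ)/def2-SVP in the gas phase, in electronic energy, above the reactant at its lowest located minimum.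

Now we keep the saddle point and the minima exactly as they are and recompute only the energies. The barrier in electronic energy above the reactant at its lowest located minimum in the gas phase, always with the saddle point and the minima on both sides as optimised at B3LYP-D3(BJ)/def2-SVP, comes to 8.4 kcal/mol at B3LYP-D3(BJ)/def2-SVP, 9.4 kcal/mol at B3LYP-D3(BJ)/def2-TZVP, 9.2 kcal/mol at ωB97X-D/6-311+G(d,p), 9.4 kcal/mol at ωB97X-D/def2-TZVP and 7.4 kcal/mol at ωB97M-V/def2-TZVP.

Two comparisons go up beside that row, each against the level of the geometries. Going from B3LYP-D3(BJ)/def2-SVP to B3LYP-D3(BJ)/def2-TZVP//B3LYP-D3(BJ)/def2-SVP, in electronic energy in the gas phase, moves the barrier, counted from the reactant at its lowest located minimum, by 1.0 kcal/mol: the two values count as about the same. Going from B3LYP-D3(BJ)/def2-SVP to ωB97X-D/6-311+G(d,p)//B3LYP-D3(BJ)/def2-SVP, in electronic energy in the gas phase, moves the barrier, counted from the reactant at its lowest located minimum, by 0.8 kcal/mol: the two values count as about the same.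

The medium comes last, and we write the three continuum models in a column. Going from the gas phase to the SMD (solvation model based on density) continuum model of acetonitrile at B3LYP-D3(BJ)/def2-SVP, in electronic energy, raises the barrier, counted from the reactant at its lowest located minimum, by 1.3 kcal/mol. Going from the gas phase to a conductor-like polarizable continuum model of toluene at B3LYP-D3(BJ)/def2-SVP, in electronic energy, moves the barrier, counted from the reactant at its lowest located minimum, by 0.6 kcal/mol: the two values count as about the same. Going from the gas phase to the SMD (solvation model based on density) continuum model of toluene at B3LYP-D3(BJ)/def2-SVP, in electronic energy, raises the barrier, counted from the reactant at its lowest located minimum, by 1.1 kcal/mol.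

That brings us to the end of the path, the closed ring with O2 bonded to C3. The ring closure has a reaction energy of -23.7 kcal/mol at B3LYP-D3(BJ)/def2-SVP in the gas phase, in electronic energy, between the minima at the two ends of the path. The step shows a reaction energy of -29.6 kcal/mol at ωB97M-V/def2-TZVP//B3LYP-D3(BJ)/def2-SVP in the gas phase, in electronic energy, between the minima at the two ends of the path.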